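`CCC[C:1]1=[CH:3][CH2:8][S:9](=O)(=O)[CH2:6][CH:4]=[CH:7]1`

Which bonds change in the step below, and what barrier does the calculation give for it? S9 bears two oxygens and sits in a seven-membered ring between two methylene carbons, C6 and C8. Each methylene carbon is bonded to a ring alkene carbon bearing one hydrogen, C8 to C3 and C6 to C4; the two double bonds, C1 to C3 and C4 to C7, are joined through the C1-C7 single bond, and C1 bears the propyl chain. The step as drawn is `CCC[C:1]1=[CH:3][CH2:8][S:9](=O)(=O)[CH2:6][CH:4]=[CH:7]1>>CCC/[C:1]([CH:3]=[CH2:8])=[CH:7]/[CH:4]=[CH2:6].O=[S:9]=O`. The step drawn here, read from left to right, is a cheletropic loss of sulfur dioxide from a 2,7-dihydrothiepine 1,1-dioxide to a hexa-1,3,5-triene whose middle double bond is cis along the chain. Two bonds break, C8-S9 and C6-S9, and S9 leaves with its two oxygens as sulfur dioxide, `O=S=O`. The ring is gone, and the open chain is `[CH2:6]=[CH:4]/[CH:7]=[C:1](\[CH:3]=[CH2:8])CCC`. C8-C3, C1-C7 and C4-C6 each rise to a double bond, while C3-C1 and C7-C4 each drop to a single bond. C8 and C6 are now methylene ends, each bonded to one carbon, and C1 bears the propyl chain on the middle double bond. Geometries from B3LYP-D3(BJ)/def2-SVP; on them electronic energies in the gas phase, barriers from the reactant at its lowest located minimum. 35.5 kcal/mol at M06-2X/def2-TZVP, 38.4 kcal/mol at ωB97M-V/def2-TZVP: this step's barrier moves by +2.9 kcal/mol between the two. Over 137 steps of the class, computed alike, that change has a median of +2.7 kcal/mol; its middle eight tenths run from +2.5 kcal/mol to +3.0 kcal/mol: this step lies inside that span. Add the class's median to a barrier at M06-2X/def2-TZVP: in eight of ten or more of these steps the sum lay within 0.3 kcal/mol of the barrier at ωB97M-V/def2-TZVP; on a next step of the class allow for as much. Before anything is added, this step's two barriers stand 2.9 kcal/mol apart; the sum with the median, 38.2 kcal/mol, is 0.2 kcal/mol off, within the allowance. This step is one of the 137 steps counted.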